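What happens to these two molecules when they react, and how high is the barrier?

Start from the groups in the drawing, `C[c:2]1o[c:3](C)[cH:7][cH:4]1.COC[C:5](C)=[S:6]>>COC[C@:5]1(C)[C@@:2]2(C)O[C@:3](C)([CH:7]=[CH:4]2)[S:6]1`: a methyl group sits on C2 and another on C3, the two carbons beside the ring oxygen, while C4 and C7 each carry one hydrogen. As drawn, from left to right, this step is a hetero-Diels-Alder reaction of a diene with a thiocarbonyl compound. The diene is `C[c:2]1[cH:4][cH:7][c:3](C)o1`, a furan ring with those two methyl groups, and its four carbons run C2, C4, C7, C3. The partner is `COC[C:5](C)=[S:6]`, a thioketone: C5 is doubly bonded to S6 and bears a methyl group and a methoxymethyl group. C2-C5 forms, and C3-S6 forms. C5-S6 drops to a single bond. Within the furan ring, C2-C4 and C7-C3 each drop to a single bond, and C4-C7 rises to a double bond. At the saddle point the reacting atoms form a ring of six atoms, and the shape is endo, with the methoxymethyl group as reference. New in the product `COC[C@@:5]1(C)[S:6][C@@:3]2(C)[CH:7]=[CH:4][C@:2]1(C)O2` is a ring through C2, C5, S6, C3, C7 and C4, with the oxygen bridging C2 and C3; C2, C3 and C5 are now each bonded to four other atoms.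

One level throughout, B3LYP-D3(BJ)/def2-SVP, gas phase, geometries and harmonic frequencies included; in this class two molecules meet at the saddle point; each barrier is taken from the separated molecules. To the electronic barrier is added the change in zero-point energy, the energy that a molecule's vibrations keep even at absolute zero. In electronic energy the barrier is 6.9 kcal/mol, with zero-point energy 8.5 kcal/mol: this step's correction comes to +1.6 kcal/mol. +1.4 kcal/mol is the median correction over 148 of the class's steps, and +0.9 kcal/mol to +1.8 kcal/mol holds four in five of them; the step told here lies inside that range. An estimate for a further step of the class: its electronic barrier and 1.4 kcal/mol on top, give or take 0.5 kcal/mol; at least four counted steps in five bear that out. The rule's answer for this step is 8.3 kcal/mol, the calculated barrier 8.5 kcal/mol; they part by 0.2 kcal/mol: inside the margin.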